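Which bonds have to be made and which have to be broken? Nothing can be said of the step until the drawing has answered that: `COc1cccc([NH2+:8][BH3-:3])c1.O=[C:2]=[O:9]>>COc1cccc([NH:8][BH2:3])c1.O=[CH:2][OH:9]`. H8-N8 breaks and B3-H3 breaks, while H8-O9 forms and H3-C2 forms. H8 leaves N8 and ends on O9; H3 leaves B3 and ends on C2. C2-O9 drops to a single bond. As drawn, from left to right, this step is a transfer of two hydrogens from an amine borane to carbon dioxide.

A sceptic asks next where the structures come from. The saddle point and the minima on both sides were optimised at B3LYP-D3(BJ)/def2-SVP, and every other level here is a single point on those geometries. Two questions stay open. How high is the barrier of this step at each level? And how far apart do those numbers stand?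

What follows is electronic energy at B3LYP-D3(BJ)/def2-SVP in the gas phase wherever nothing else is named, with each barrier counted from the separated molecules. The reference for everything that comes next is a barrier in electronic energy above the separated molecules at B3LYP-D3(BJ)/def2-SVP in the gas phase that comes to 13.3 kcal/mol. Can that number be taken on trust? Keep the basis set, change the method, and on the same geometries the calculation yields a barrier in electronic energy above the separated molecules at B3LYP/def2-SVP//B3LYP-D3(BJ)/def2-SVP in the gas phase that comes to 17.4 kcal/mol. Now keep the method of the optimisation and exchange the basis set: this time the calculation arrives at a barrier in electronic energy above the separated molecules at B3LYP-D3(BJ)/6-31G(d)//B3LYP-D3(BJ)/def2-SVP in the gas phase that comes to 15.6 kcal/mol. A different functional on the original basis set gives a barrier in electronic energy above the separated molecules at ωB97X-D/def2-SVP//B3LYP-D3(BJ)/def2-SVP in the gas phase that comes to 16.8 kcal/mol. With functional and basis set both exchanged, the series closes on a barrier in electronic energy above the separated molecules at ωB97M-V/def2-TZVP//B3LYP-D3(BJ)/def2-SVP in the gas phase that comes to 20.9 kcal/mol.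

What of the two ends of the step, with the molecules of each side apart and relaxed? Here the reference is a -5.7 kcal/mol reaction energy in electronic energy between the separate, relaxed molecules of the two sides at B3LYP-D3(BJ)/def2-SVP in the gas phase. The single points stand in the same order, and the opening one brings a -6.8 kcal/mol reaction energy in electronic energy between the separate, relaxed molecules of the two sides at B3LYP/def2-SVP//B3LYP-D3(BJ)/def2-SVP in the gas phase. The exchanged basis set brings a -4.4 kcal/mol reaction energy in electronic energy between the separate, relaxed molecules of the two sides at B3LYP-D3(BJ)/6-31G(d)//B3LYP-D3(BJ)/def2-SVP in the gas phase. Next in the series stands a -5.3 kcal/mol reaction energy in electronic energy between the separate, relaxed molecules of the two sides at ωB97X-D/def2-SVP//B3LYP-D3(BJ)/def2-SVP in the gas phase. The series ends with a -4.4 kcal/mol reaction energy in electronic energy between the separate, relaxed molecules of the two sides at ωB97M-V/def2-TZVP//B3LYP-D3(BJ)/def2-SVP in the gas phase.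

One question remains: how large is the gap between each single point and the reference barrier? Level by level, in the order already taken, going from B3LYP-D3(BJ)/def2-SVP to B3LYP/def2-SVP//B3LYP-D3(BJ)/def2-SVP, in electronic energy in the gas phase, raises the barrier, counted from the separated molecules, by 4.1 kcal/mol. For the exchanged basis set, going from B3LYP-D3(BJ)/def2-SVP to B3LYP-D3(BJ)/6-31G(d)//B3LYP-D3(BJ)/def2-SVP, in electronic energy in the gas phase, raises the barrier, counted from the separated molecules, by 2.3 kcal/mol. The third single point has its own answer: going from B3LYP-D3(BJ)/def2-SVP to ωB97X-D/def2-SVP//B3LYP-D3(BJ)/def2-SVP, in electronic energy in the gas phase, raises the barrier, counted from the separated molecules, by 3.5 kcal/mol. Finally, going from B3LYP-D3(BJ)/def2-SVP to ωB97M-V/def2-TZVP//B3LYP-D3(BJ)/def2-SVP, in electronic energy in the gas phase, raises the barrier, counted from the separated molecules, by 7.6 kcal/mol.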